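The first reactant, `C[C:2](=[O:6])[CH:3]=[C:4]=[O:7]`, carries two carbonyl units joined through one carbon. A methyl group sits on C2, which is double-bonded to O6; C3 bears one hydrogen and links C2 to the ketene carbon C4, whose other neighbour is O7. The second reactant, `[CH:9]#[C:10]CC`, is a terminal alkyne: C9 bears a hydrogen and C10 bears an ethyl group. The product `CCc1coc(C)cc1=O` is a six-membered ring that contains one oxygen atom. In the labelled reaction `C[C:2](=[O:6])[CH:3]=[C:4]=[O:7].CC[C:10]#[CH:9]>>CC[c:10]1[c:4](=[O:7])[cH:3][c:2](C)[o:6][cH:9]1` the bonds O6-C9 and C4-C10 are new bonds. O7 stays outside the ring as a carbonyl oxygen, the methyl group stays on C2, and the ethyl group stays on C10.

From the structures alone a forecaster worked toward four answers. The forecaster reasoned that C4 should be the site of the four-atom chain most open to attack by the alkyne's pi electrons. It reasoned that the carbon-carbon bond would therefore change before the carbon-oxygen bond, and that O6 would close onto C9 afterwards. The forecaster thought that the ring would nevertheless close in one continuous motion, so that the path would have a single stage. The forecaster argued that an alkyne should be a poorer partner than an alkene, and that the acylketene would have to distort to reach both alkyne carbons at once. It concluded that the barrier would be moderate. The forecaster pictured a transition state in the middle of the path.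

Two conventions are needed to follow the path. For the energies, the level is B3LYP-D3(BJ)/def2-SVP in the gas phase and the energies are given in electronic energy, unless something else is named; a barrier is counted from the complex of the two partners. For the bonds, by bond order is meant the Wiberg bond order in the IAO basis.

What to look at on the way to the top is the pair of contacts between the two molecules, O6 to C9 and C4 to C10. On the climb, 25% into the stretch of the path in which the bonds change, the electronic energy at B3LYP-D3(BJ)/def2-SVP in the gas phase stands at 19.6 kcal/mol above the complex of the two partners; O6-C9 is 2.26 Å long (bond order 0.13), C4-C10 is 2.24 Å long (0.22). Where does the summit lie? The calculation places it as follows: the transition state comes at 34% of the stretch of the path in which the bonds change. Its height comes out as a 20.4 kcal/mol barrier in electronic energy above the complex of the two partners at B3LYP-D3(BJ)/def2-SVP in the gas phase, and a single-point energy on the same geometries yields a 27.3 kcal/mol barrier in electronic energy above the complex of the two partners at ωB97M-V/def2-TZVP//B3LYP-D3(BJ)/def2-SVP in the gas phase. As to the height, the blind forecast of 24.0 kcal/mol for the barrier in electronic energy above the complex of the two partners at B3LYP-D3(BJ)/def2-SVP in the gas phase was 3.6 kcal/mol too high. The blind forecast that the transition state would be central does not hold: judged by how far the bond changes have come, the transition state is early.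

How do the two new bonds stand relative to each other along the path? For the carbon-carbon contact, C4-C10 is half changed at 48% of the stretch of the path in which the bonds change; for the carbon-oxygen contact, O6-C9 is half changed at 59% of that stretch. On the sequence: the blind forecast that C4-C10 would change before O6-C9 along the path has the numbers leaning in its favour: they put C4-C10 ahead, though not by enough on every measure for a firm call.

Beyond the summit the same two distances remain the thing to watch, now close to the product end. There, 97% into the stretch of the path in which the bonds change, the electronic energy at B3LYP-D3(BJ)/def2-SVP in the gas phase stands at 36.4 kcal/mol below the complex of the two partners; O6-C9 is 1.50 Å long (bond order 0.98), C4-C10 is 1.52 Å long (0.99). Regarding the shape of the whole path, the blind forecast that the path would run in one stage holds: the path has a single stage.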